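`C/[N+:3]([CH2-:7])=[CH:4]/[C:10](C)=[O:1].FC(F)(F)C[C:2]#[CH:5]`

Notes to self on one swapped group. Same in both reactions: the partner `C/[N+:3]([CH2-:7])=[CH:4]/[C:10](C)=[O:1]`, with its methylene end C7 on N3 and the carbonyl carbon C10 on C4. Same too: the alkyne end, with C2 and the terminal C5, and the two bonds that form, C4-C5 and C7-C2. Drawn out for the first case: `C/[N+:3]([CH2-:7])=[CH:4]/[C:10](C)=[O:1].FC(F)(F)C[C:2]#[CH:5]>>C[N:3]1[CH2:7][C:2](CC(F)(F)F)=[CH:5][C@@H:4]1[C:10](C)=[O:1]`. The ring of `CC(=O)[C@H]1C=C(CC(F)(F)F)CN1C` has five atoms, one of them nitrogen, and one ring double bond.

What changes is the alkyne: `[CH:5]#[C:2]CC(F)(F)F` against `[CH:5]#[C:2]COC(F)(F)F`. In both, C2 carries a methylene carbon. In the trifluoromethyl member that methylene holds the trifluoromethyl group directly. In the trifluoromethoxy member an oxygen stands between the methylene and the fluorinated carbon. The swap therefore sits further off, beyond the atom next to C2, and touches neither atom that gains a bond.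

Open questions. What does the swap do to the barrier? Does anything show at C7-C2, the new bond on the carbon with the side chain? Does anything show at C4-C5, at the other alkyne carbon? Does the end of the step shift?

Energies next: here the level is ωB97M-V/def2-TZVP//B3LYP-D3(BJ)/def2-SVP in the gas phase, energies are told in electronic energy and a barrier is measured from the separated molecules, save where something else is named. In the calculation, from the trifluoromethyl member to the trifluoromethoxy member the barrier in electronic energy above the separated molecules at ωB97M-V/def2-TZVP//B3LYP-D3(BJ)/def2-SVP in the gas phase goes down by 2.7 kcal/mol, from 5.3 kcal/mol to 2.6 kcal/mol.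

Now the two transition states, one look at each. Shape at the carbonyl group on C4: s-cis in the trifluoromethyl member, s-cis in the trifluoromethoxy member. A note on terms for progress and charge: the bond orders are of Wiberg's kind, in the IAO basis and the charges are IAO charges, at B3LYP-D3(BJ)/def2-SVP. On position along the path, the transition state is early in both members.

The bond to ask about now is C7-C2, then C4-C5. How far has each come, and what charge sits on the four carbons that react? The two members are about the same in the share of its change in bond order that C4-C5 has made, the share of its change in bond order that C7-C2 has made, the charge on C4, the charge on C7, the charge on C5 and the charge on C2, all at the transition state. Inside one member, how do the two new bonds stand against each other? At the transition state of the trifluoromethoxy member, C7-C2 and C4-C5 are about equally far along.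

Now the far end of the path, the ring product of each member: the reaction energy in electronic energy between the separate, relaxed molecules of the two sides at ωB97M-V/def2-TZVP//B3LYP-D3(BJ)/def2-SVP in the gas phase for the trifluoromethyl member, -72.8 kcal/mol, is higher than that for the trifluoromethoxy member, -74.7 kcal/mol. Last pair of barriers to keep beside the opening ones: the barrier in electronic energy above the separated molecules at B3LYP-D3(BJ)/def2-SVP in the gas phase for the trifluoromethoxy member, -1.4 kcal/mol, is lower than that for the trifluoromethyl member, 1.5 kcal/mol.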